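Which bonds have to be broken and which have to change order in `N#Cc1ccc([C:4]2=[C:2](C(F)(F)F)[CH2:6][O:7][C:1](=O)[CH2:3]2)cc1>>N#Cc1ccc([C:4]([C:2](C(F)(F)F)=[CH2:6])=[CH2:3])cc1.O=[C:1]=[O:7]`, and how high is the barrier of this step? The step drawn here, read from left to right, is a retro-hetero-Diels-Alder loss of carbon dioxide from a 3,6-dihydro-2-pyranone to a diene. C3-C1 and C6-O7 are the two bonds that have to break, and both belong to the six-membered ring of the reactant `N#Cc1ccc([C:4]2=[C:2](C(F)(F)F)[CH2:6][O:7][C:1](=O)[CH2:3]2)cc1`. That ring runs from C1 through O7, C6, C2, C4 and C3 back to C1. C1 is the carbonyl carbon of the cyclic ester: it bears the exocyclic carbonyl oxygen and is bonded to the ring oxygen O7 and to C3. C3 and C6 are the two ring methylene groups; C3 stands between C1 and C4, and C6 stands between O7 and C2. C4 and C2 are joined by the ring double bond. C4 bears a phenyl ring that carries a cyano group para to C4, and C2 bears the trifluoromethyl group. Four further bonds change order. C3-C4 rises to a double bond, C2-C6 rises to a double bond, and O7-C1 rises to a double bond, while C4-C2 drops to a single bond. The dihydropyranone ring of the reactant opens into two molecules. One is `O=[C:1]=[O:7]`, in which C1 now bears two double bonds to oxygen, one of them to O7. The other is the diene `[CH2:3]=[C:4]([C:2](=[CH2:6])C(F)(F)F)c1ccc(C#N)cc1`: C3 and C6 are now methylene ends, C4 bears the cyanophenyl group, C2 bears the trifluoromethyl group, and the single bond C4-C2 links the two new carbon-carbon double bonds. Both barriers are electronic energies in the gas phase, counted from the reactant at its lowest located minimum, on geometries from B3LYP-D3(BJ)/def2-SVP. The barrier of this step: 39.9 kcal/mol at B3LYP/def2-SVP; 38.4 kcal/mol at B3LYP-D3(BJ)/def2-SVP; the move, -1.5 kcal/mol. That move has a median of -1.0 kcal/mol in its class (476 steps computed alike) and runs from -1.7 kcal/mol to -0.1 kcal/mol in eight of ten: this step lies inside that span. What to allow for on a next step of this class computed alike: 0.9 kcal/mol around the barrier at B3LYP/def2-SVP with the class's median added, as in eight of ten or more of these steps. For this step the sum is 38.9 kcal/mol and the barrier at B3LYP-D3(BJ)/def2-SVP 38.4 kcal/mol: 0.5 kcal/mol apart, within the allowance.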